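`[CH2:1]=[S+:7][O-:3].FC(F)(F)[C:4]1=[CH:5]CCC1`

A trifluoromethyl group stands on C4, one carbon of the ring double bond, and C5, the other carbon of that bond, bears one hydrogen. Both belong to a five-membered carbocycle. In the other partner, sulfur S7 stands between the methylene carbon C1 and the oxygen O3. The step as drawn is `[CH2:1]=[S+:7][O-:3].FC(F)(F)[C:4]1=[CH:5]CCC1>>FC(F)(F)[C@:4]12CCC[C@H:5]1[CH2:1][S:7][O:3]2`. Two bonds form, C1-C5 and O3-C4, and a new five-membered ring closes through C1, S7, O3, C4 and C5. C1-S7 drops to a single bond, and so does C5-C4.

As drawn, from left to right, this step is a 1,3-dipolar cycloaddition of a sulfine (a thiocarbonyl oxide) to an alkene. The group on the reacting carbon of the ring sits under the dipole's middle atom, and the ring that holds the reacting double bond points away from that atom.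

On the barrier the forecaster reasoned that the sulfine would be a weak dipole and that the alkene would be only weakly polarized. The forecaster reasoned that the new bond at C4 would add to the barrier because that carbon would become quaternary. On the reaction energy the forecaster reasoned that trading the carbon-carbon pi bond and the sulfine pi system for two strong sigma bonds would release energy. The fused new ring and a not especially strong sulfur-oxygen bond should offset part of that gain.

For the figures that come next, unless something else is named, an energy here is an electronic energy at ωB97M-V/def2-TZVP on geometries from B3LYP-D3(BJ)/def2-SVP in the gas phase, and a barrier is counted from the separated molecules. The calculation gives a barrier in electronic energy above the separated molecules at ωB97M-V/def2-TZVP//B3LYP-D3(BJ)/def2-SVP in the gas phase that comes to 18.5 kcal/mol. The blind forecast of 20.0 kcal/mol for the barrier in electronic energy above the separated molecules at ωB97M-V/def2-TZVP//B3LYP-D3(BJ)/def2-SVP in the gas phase was 1.5 kcal/mol too high, which counts as a hit.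

Side by side, with the saddle point and the minima on both sides kept as optimised at B3LYP-D3(BJ)/def2-SVP, the barrier in electronic energy above the separated molecules in the gas phase comes to 7.2 kcal/mol at B3LYP-D3(BJ)/def2-SVP, 7.2 kcal/mol at B3LYP-D3(BJ)/6-31G(d), 15.6 kcal/mol at PBE0-D3(BJ)/def2-TZVP, 21.8 kcal/mol at ωB97X-D/def2-TZVP and 18.5 kcal/mol at ωB97M-V/def2-TZVP. Each of these can be set against the level of the geometries. For the smaller basis set, going from B3LYP-D3(BJ)/def2-SVP to B3LYP-D3(BJ)/6-31G(d)//B3LYP-D3(BJ)/def2-SVP, in electronic energy in the gas phase, moves the barrier, counted from the separated molecules, by 0.0 kcal/mol, which counts as about the same. The next comparison concerns another functional: going from B3LYP-D3(BJ)/def2-SVP to PBE0-D3(BJ)/def2-TZVP//B3LYP-D3(BJ)/def2-SVP, in electronic energy in the gas phase, raises the barrier, counted from the separated molecules, by 8.4 kcal/mol. The third concerns a range-separated functional: going from B3LYP-D3(BJ)/def2-SVP to ωB97X-D/def2-TZVP//B3LYP-D3(BJ)/def2-SVP, in electronic energy in the gas phase, raises the barrier, counted from the separated molecules, by 14.6 kcal/mol.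

Going from the gas phase to a conductor-like polarizable continuum model of acetonitrile at B3LYP-D3(BJ)/def2-SVP, in electronic energy, raises the barrier, counted from the separated molecules, by 1.5 kcal/mol. In the second acetonitrile model, going from the gas phase to the SMD (solvation model based on density) continuum model of acetonitrile at B3LYP-D3(BJ)/def2-SVP, in electronic energy, moves the barrier, counted from the separated molecules, by 0.7 kcal/mol, which counts as about the same. For toluene, going from the gas phase to a conductor-like polarizable continuum model of toluene at B3LYP-D3(BJ)/def2-SVP, in electronic energy, moves the barrier, counted from the separated molecules, by 0.9 kcal/mol, which counts as about the same. The remaining model completes the set: going from the gas phase to the SMD (solvation model based on density) continuum model of toluene at B3LYP-D3(BJ)/def2-SVP, in electronic energy, moves the barrier, counted from the separated molecules, by 0.8 kcal/mol, which counts as about the same.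

The step leads on to the product. The path arrives at a reaction energy in electronic energy between the minima at the two ends of the path at ωB97M-V/def2-TZVP//B3LYP-D3(BJ)/def2-SVP in the gas phase that comes to -34.1 kcal/mol. The geometry's own level shows a reaction energy in electronic energy between the minima at the two ends of the path at B3LYP-D3(BJ)/def2-SVP in the gas phase that comes to -40.0 kcal/mol. The calculation adds a reaction energy in electronic energy between the separate, relaxed molecules of the two sides at ωB97M-V/def2-TZVP//B3LYP-D3(BJ)/def2-SVP in the gas phase that comes to -39.0 kcal/mol. The blind forecast of -31.0 kcal/mol for the reaction energy in electronic energy between the separate, relaxed molecules of the two sides at ωB97M-V/def2-TZVP//B3LYP-D3(BJ)/def2-SVP in the gas phase was 8.0 kcal/mol too high.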